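How high is the barrier to turning the nitro-bearing benzene ring on this fused pyridone frame? Here is the drawing. `O=c1c[cH:5][n:7](-[c:4]2[c:1](C(F)(F)[F:8])cc([N+](=O)[O-])c[cH:2]2)[c:9]2[cH:3]cn(Cc3ccc(Cl)cc3)c(=O)c12` The moving bond is N7-C4, which joins a nitrogen of the fused pair of six-membered rings to a benzene ring with a nitro group opposite C4. The other ring nitrogen of the frame carries a chlorobenzyl group, far from this bond. The motion is a turn about the single bond between two aromatic rings, through the point where they lie in one plane. Next to the axis, C5 bears a hydrogen, C9 belongs to a fused ring, C2 bears a hydrogen and C1 bears a trifluoromethyl group. H3 sits on the ring carbon bonded to C9. A forecaster first worked from this drawing alone.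

The forecaster began with the trifluoromethyl group on C1, reasoning that it must sweep past C5 and H5 in the flat form, and took this as the easier of the possible passages, because the other side of the nitrogen looked more crowded. On that other side H2 passes C9 and meets the inward-pointing H3, a tight contact like the bay of a fused aromatic system, which left both sides strained at once with neither free to relax alone. The forecaster then weighed the short nitrogen-carbon link, which draws the rings closer than a carbon-carbon link and raises the clash. Against that it counted the reliefs: the outer angles at N7 and C4 can splay, the rings can buckle, and the trifluoromethyl group can rotate to straddle H5, which together should hold the barrier below that of a doubly blocked system. The para nitro group might slightly favour donation from the nitrogen in the flat form, it thought, but that lone pair is already committed to the pyridone ring, so it set the effect aside as small. It settled on a barrier like that of a singly ortho-substituted aryl on a naphthalene-like frame, raised a little by the large fluorinated group. At the start it pictured weak conjugation and strong ortho bulk, with the rings sitting nearly perpendicular and slightly off square.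

Now the calculation. All of this is for the gas phase, in electronic energy, with barriers taken from the minimum where the turn starts. The neural network potential OrbMol v2 was trained to reproduce ωB97M-V/def2-TZVPD; only one starting conformer was followed. The path has a climb of 22.8 kcal/mol to the saddle point. On the barrier the forecaster said 24.0 kcal/mol, which is 1.2 kcal/mol too high. The two minima lie 0.2 kcal/mol apart, too little to call one the lower.

Next comes the geometry along the path. In the flat form C9 lines up with C2, and C5 with C1. The other way through the plane, with C9 facing C1, was not computed. The twist about N7-C4 moves from about 85° through 14° at the top of the barrier to about 85°. The torsion angle C9-N7-C4-C1 measures 162° at the top of the barrier. H3···H2 at 1.91 Å is the closest contact on its side at the top of the barrier. The nearest approach on the other side is H5···F8 at 2.12 Å. At the top of the barrier N7-C4 comes to 1.41 Å; it is 1.43 Å in the starting form and 1.43 Å in the final form. In the starting form the angle N7-C4-C2 is 119°, at the top of the barrier 120°, in the final form 119°. One verdict remains. On the twist at the start the forecaster said 82°, which is about 3° too narrow.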